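`C/[C:9](=[CH:2]/[C:3](c1cccc(Cl)c1)=[O:8])[O:6][SiH3:7]`

What stands around the reacting atoms? C9 carries a methyl group and the oxygen O6, and O6 carries a silyl group with three hydrogens on silicon. C3 carries a meta-chlorophenyl ring and the carbonyl oxygen O8. Between them lies C2 with its single hydrogen, doubly bonded to C9. The reaction as drawn is `C/[C:9](=[CH:2]/[C:3](c1cccc(Cl)c1)=[O:8])[O:6][SiH3:7]>>C[C:9](/[CH:2]=[C:3](/c1cccc(Cl)c1)[O:8][SiH3:7])=[O:6]`.

Which bonds change? O8-Si7 forms and O6-Si7 breaks. C9-O6 rises to a double bond, and O8-C3 drops to a single bond. C3-C2 rises to a double bond, and C2-C9 drops to a single bond. The step drawn here, read from left to right, is a 1,5-shift of a silyl group between the two oxygens of a silyl enol ether of a 1,3-dicarbonyl compound.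

How hard should the shift be, judged from the structures alone? The forecaster pictured silicon becoming five-coordinate and holding both oxygens at once. It reasoned that the oxygen-silicon bond should then need no breaking before the new one forms. The forecaster judged that a silyl group bearing only hydrogens should pay no great penalty at silicon.

Which side should lie lower? The forecaster reasoned that the left side gains from a ring conjugated with a carbonyl. It reasoned that the right side gains from a longer conjugated chain, running from the ring through the enol double bond to the new ketone. The forecaster concluded that the two isomers should lie close in energy, with the product very slightly favoured.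

Now the energies. Barriers are counted from the reactant at its lowest located minimum; unless something else is named they are given in electronic energy, in the gas phase, at ωB97M-V/def2-TZVP//B3LYP-D3(BJ)/def2-SVP.

How high is the barrier? The calculation finds a barrier in electronic energy above the reactant at its lowest located minimum at ωB97M-V/def2-TZVP//B3LYP-D3(BJ)/def2-SVP in the gas phase that comes to 4.7 kcal/mol. The blind forecast of 16.0 kcal/mol for the barrier in electronic energy above the reactant at its lowest located minimum at ωB97M-V/def2-TZVP//B3LYP-D3(BJ)/def2-SVP in the gas phase was 11.3 kcal/mol too high.

What do other levels make of the same saddle point? On the geometries optimised at B3LYP-D3(BJ)/def2-SVP, the saddle point's and those of the minima on both sides, the barrier in electronic energy above the reactant at its lowest located minimum in the gas phase comes to 4.6 kcal/mol at B3LYP-D3(BJ)/def2-SVP, 4.0 kcal/mol at B3LYP-D3(BJ)/6-31G(d), 4.4 kcal/mol at M06-2X/6-31G(d), 5.1 kcal/mol at ωB97X-D/def2-TZVP and 4.7 kcal/mol at ωB97M-V/def2-TZVP.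

Each of these can be set against the level of the geometry itself. Going from B3LYP-D3(BJ)/def2-SVP to B3LYP-D3(BJ)/6-31G(d)//B3LYP-D3(BJ)/def2-SVP, in electronic energy in the gas phase, moves the barrier, counted from the reactant at its lowest located minimum, by 0.6 kcal/mol, which counts as about the same. Next, going from B3LYP-D3(BJ)/def2-SVP to M06-2X/6-31G(d)//B3LYP-D3(BJ)/def2-SVP, in electronic energy in the gas phase, moves the barrier, counted from the reactant at its lowest located minimum, by 0.2 kcal/mol, which counts as about the same. Finally, going from B3LYP-D3(BJ)/def2-SVP to ωB97X-D/def2-TZVP//B3LYP-D3(BJ)/def2-SVP, in electronic energy in the gas phase, moves the barrier, counted from the reactant at its lowest located minimum, by 0.5 kcal/mol, which counts as about the same.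

What does a continuum around the molecule do? For the first solvent, going from the gas phase to a conductor-like polarizable continuum model of acetonitrile at B3LYP-D3(BJ)/def2-SVP, in electronic energy, lowers the barrier, counted from the reactant at its lowest located minimum, by 1.3 kcal/mol. A second model of that solvent adds its own figure: going from the gas phase to the SMD (solvation model based on density) continuum model of acetonitrile at B3LYP-D3(BJ)/def2-SVP, in electronic energy, lowers the barrier, counted from the reactant at its lowest located minimum, by 1.5 kcal/mol. For the other solvent, going from the gas phase to a conductor-like polarizable continuum model of toluene at B3LYP-D3(BJ)/def2-SVP, in electronic energy, moves the barrier, counted from the reactant at its lowest located minimum, by 0.7 kcal/mol, which counts as about the same. Its second model completes the set: going from the gas phase to the SMD (solvation model based on density) continuum model of toluene at B3LYP-D3(BJ)/def2-SVP, in electronic energy, moves the barrier, counted from the reactant at its lowest located minimum, by 0.6 kcal/mol, which counts as about the same.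

Where does the step lead? The step shows a reaction energy in electronic energy between the minima at the two ends of the path at ωB97M-V/def2-TZVP//B3LYP-D3(BJ)/def2-SVP in the gas phase that comes to 0.3 kcal/mol. The calculation also gives a reaction energy in electronic energy between the minima at the two ends of the path at B3LYP-D3(BJ)/def2-SVP in the gas phase that comes to 0.6 kcal/mol. Beside these stands a reaction energy in electronic energy between the separate, relaxed molecules of the two sides at ωB97M-V/def2-TZVP//B3LYP-D3(BJ)/def2-SVP in the gas phase that comes to 0.4 kcal/mol. The blind forecast of -1.0 kcal/mol for the reaction energy in electronic energy between the separate, relaxed molecules of the two sides at ωB97M-V/def2-TZVP//B3LYP-D3(BJ)/def2-SVP in the gas phase was 1.4 kcal/mol too low, which counts as a hit.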